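`C/[CH:4]=[CH:6]/[CH:3]=[CH2:9].CNC(=O)[CH:2]=[CH2:7]`

Two new carbon-carbon bonds have to be made here: C9-C7 forms and C4-C2 forms. The diene `C/[CH:4]=[CH:6]/[CH:3]=[CH2:9]` carries a methyl group on C4 and ends in the methylene carbon C9. Its partner is the acrylamide `CNC(=O)[CH:2]=[CH2:7]`, in which C2 bears the amide group and C7 is the free methylene end. As the new bonds close, C9-C3 drops to a single bond, C6-C4 drops to a single bond, and C7-C2 drops to a single bond, while C3-C6 rises to a double bond. The product `CNC(=O)[C@@H:2]1[C@@H:4](C)[CH:6]=[CH:3][CH2:9][CH2:7]1` is a cyclohexene with the methyl group on C4 and the amide group on the neighbouring C2. At the saddle point the reacting atoms form a ring of six atoms, the diene is s-cis, and the approach is exo.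

The geometries, the saddle point's and those of the minima on both sides, were optimised at B3LYP-D3(BJ)/def2-SVP in the gas phase. Every other level is a single point on those same geometries. A chemist who takes a barrier out of a paper takes it at some level. How much does the choice of level do to the barrier of this one step? Which way does each change go, and by how much?

A word on conventions comes before any energy: energies are given in electronic energy at B3LYP-D3(BJ)/def2-SVP in the gas phase, unless something else is named, and a barrier is counted from the separated molecules.

The shifts are told before the barriers themselves. With the basis set kept, in electronic energy in the gas phase, the change from B3LYP-D3(BJ)/def2-SVP to B3LYP/def2-SVP//B3LYP-D3(BJ)/def2-SVP raises the barrier, counted from the separated molecules, by 10.2 kcal/mol. Next in line is the other basis set: in electronic energy in the gas phase, the change from B3LYP-D3(BJ)/def2-SVP to B3LYP-D3(BJ)/def2-TZVP//B3LYP-D3(BJ)/def2-SVP raises the barrier, counted from the separated molecules, by 4.4 kcal/mol. For the remaining level, in electronic energy in the gas phase, the change from B3LYP-D3(BJ)/def2-SVP to ωB97M-V/def2-TZVP//B3LYP-D3(BJ)/def2-SVP raises the barrier, counted from the separated molecules, by 7.3 kcal/mol.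

What are the barriers behind these shifts? The geometry's own level yields a barrier in electronic energy above the separated molecules at B3LYP-D3(BJ)/def2-SVP in the gas phase that comes to 9.7 kcal/mol. The single point that comes next has a barrier in electronic energy above the separated molecules at B3LYP/def2-SVP//B3LYP-D3(BJ)/def2-SVP in the gas phase that comes to 19.8 kcal/mol. The calculation then finds a barrier in electronic energy above the separated molecules at B3LYP-D3(BJ)/def2-TZVP//B3LYP-D3(BJ)/def2-SVP in the gas phase that comes to 14.1 kcal/mol. The list of barriers closes with a barrier in electronic energy above the separated molecules at ωB97M-V/def2-TZVP//B3LYP-D3(BJ)/def2-SVP in the gas phase that comes to 17.0 kcal/mol.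

And what does the ring closure pay back? In the same order of levels, the step comes with a reaction energy of -44.3 kcal/mol in electronic energy between the separate, relaxed molecules of the two sides at B3LYP-D3(BJ)/def2-SVP in the gas phase. Beside it stands a reaction energy of -35.5 kcal/mol in electronic energy between the separate, relaxed molecules of the two sides at B3LYP/def2-SVP//B3LYP-D3(BJ)/def2-SVP in the gas phase. The third computed value is a reaction energy of -36.9 kcal/mol in electronic energy between the separate, relaxed molecules of the two sides at B3LYP-D3(BJ)/def2-TZVP//B3LYP-D3(BJ)/def2-SVP in the gas phase. The fourth is a reaction energy of -45.8 kcal/mol in electronic energy between the separate, relaxed molecules of the two sides at ωB97M-V/def2-TZVP//B3LYP-D3(BJ)/def2-SVP in the gas phase.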